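`CCC[C:9](=[C:4]=[O:7])[C:6](C)=[O:5].C[C:8]#[CH:1]>>CCC[c:9]1[c:4](=[O:7])[cH:1][c:8](C)[o:5][c:6]1C`

`COC[C:9](=[C:4]=[O:7])[C:6](C)=[O:5].C[C:8]#[CH:1]>>COC[c:9]1[c:4](=[O:7])[cH:1][c:8](C)[o:5][c:6]1C`

The two reactions drawn here belong to one class: read from left to right, each is a [4+2] cycloaddition of an alpha-oxoketene with an alkyne to a 4H-pyran-4-one.

The propyl member and the methoxymethyl member share one alkyne, propyne: C8 carries a methyl group, C1 carries the terminal hydrogen, and C8-C1 is the triple bond. They also share the working part of the other partner. C4 is the ketene carbon, double-bonded to O7 and to C9; C9 is joined by a single bond to C6, and C6 carries a methyl group and the ketone oxygen O5. Two new bonds form, O5-C8 and C4-C1, and no bond is drawn as breaking. In the same step C6-C9 rises to a double bond, O5-C6 drops to a single bond, C9-C4 drops to a single bond, and C8-C1 ends up as a double bond. The one change is the group on C9: a propyl chain in the propyl member, a methoxymethyl group in the methoxymethyl member. C9 is an end of neither new bond; it is bonded directly to C4, an end of C4-C1. Each product is a six-membered ring with one oxygen in it and a ketone on the ring, a pyranone. There the changed group stays on C9, between C4 and C6.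

Which barrier is the lower is said only for gaps over 1.0 kcal/mol; the zero of both barriers is the separated molecules; one set of geometries, from the gas phase, serves both media; the kind of energy and the level stay the same throughout: electronic energy, at B3LYP-D3(BJ)/def2-SVP.

In the gas phase, the propyl member has a barrier of 16.2 kcal/mol and the methoxymethyl member one of 13.4 kcal/mol; the gap is 2.8 kcal/mol, and the lower barrier is the methoxymethyl member's.

The barriers in a conductor-like polarizable continuum model of acetonitrile are 18.4 kcal/mol for the propyl member and 15.7 kcal/mol for the methoxymethyl member: the two lie 2.7 kcal/mol apart, and the methoxymethyl member has the lower barrier.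

The change from the gas phase to the conductor-like model of acetonitrile moves the propyl member's barrier by +2.2 kcal/mol and the methoxymethyl member's by +2.3 kcal/mol; the gap, the methoxymethyl member's barrier less the propyl member's, goes from -2.8 kcal/mol to -2.7 kcal/mol: a move of 0.1 kcal/mol.

Taking the counted pairs of the class together, 301 pairs of 218 reactions, the sizes of the moves have these medians: 2.6 kcal/mol for a barrier, 0.4 kcal/mol for a gap; for eight of ten gaps the move is 0.7 kcal/mol or less; taken over the 196 pairs whose gap is called in the gas phase: the same order in the conductor-like model of acetonitrile in 170, the other order in 2, too close to call in 24; the class's count takes in this pair too.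

If a further pair of this class is in question, take the gap in the gas phase as the estimate of the gap in the conductor-like model of acetonitrile, usually to within 0.7 kcal/mol; a single barrier is another matter: its median move, 2.6 kcal/mol, is at least twice the gap's, 0.4 kcal/mol; these numbers are on the change of medium alone, not on how true the continuum model is.

This pair's gap moves by 0.1 kcal/mol, within the allowance of 0.7 kcal/mol; the pair's order holds: the methoxymethyl member has the lower barrier in the gas phase and in the conductor-like model of acetonitrile.

How often such an estimate holds was counted on some computed cases of the class; for further cases it may hold less often.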